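The bonds to be made and broken stand in the labels of `C[N:9]1C[CH:6](O)C1>>C[NH+:9]1C[C-:6](O)C1`: N9-H6 forms, C6-H6 breaks. The class of this step gathers steps that start from one molecule, drawn from two public data sets and recomputed at one level, in each of which, as here, a hydrogen-nitrogen bond forms and a carbon-hydrogen bond breaks. In the steps of one class the same bonds change and the same ones share an atom; the members have at most 9 non-hydrogen atoms. The reactant is a neutral saturated amine and alcohol built on a four-membered ring of one nitrogen and three carbons. N9 is the ring nitrogen; it carries a methyl group, is bonded to two ring methylene carbons and bears no hydrogen. C6 is the ring carbon across the ring from N9, and each of the two methylene carbons links one to the other, so the reacting atoms share no bond as drawn. C6 bears a hydroxyl group and H6, its single hydrogen, beside its two ring bonds. H6 is the atom shared by the two changing bonds, bonded to C6 in the reactant and to N9 in the product. In the product N9 bears the former H6 and a formal positive charge, while C6 bears the hydroxyl group and a formal negative charge. One level throughout, B3LYP-D3(BJ)/def2-SVP, gas phase, geometries and harmonic frequencies included; in this class one molecule passes through the saddle point; each barrier is taken from the minimum at the reactant end of the path. Vibrations keep half a quantum each even at absolute zero: the zero-point energy; its change on the way to the saddle point goes into the barrier. This step's barrier: 80.9 kcal/mol in electronic energy, 77.4 kcal/mol with zero-point energy; the correction is -3.5 kcal/mol. Four in five of 197 counted steps of the class show a correction from -4.3 kcal/mol to -3.2 kcal/mol, median -3.7 kcal/mol; this step's correction lies inside that range. A margin of 0.6 kcal/mol around the electronic barrier less 3.7 kcal/mol took in at least four in five of these steps: keep it for a further step. Applied here the rule yields 77.2 kcal/mol, the calculation 77.4 kcal/mol; that leaves 0.2 kcal/mol, which is inside the margin.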